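The forecaster could see two drawn molecules and the bonds marked to change, and could see no number from any calculation. The drawing is this: `Cn1cc[n:4]c1.C/C=C/[CH2:3][Cl:6]>>C/C=C/[CH2:3][n+:4]1ccn(C)c1.[Cl-:6]`. The step drawn here, read from left to right, is a Menshutkin-type alkylation of an azine or azole at nitrogen by an alkyl halide. Partner A is `Cn1cc[n:4]c1`, which bears N4, and partner B is `C/C=C/[CH2:3][Cl:6]`, which bears C3 and Cl6. The ring of partner A has five atoms, two of them nitrogen. One ring nitrogen carries a methyl group, and N4 is the other one. In partner B, C3 is a methylene carbon that joins Cl6 to a trans double bond, and the far end of that double bond carries a methyl group. N4-C3 forms and C3-Cl6 breaks.

What can be reasoned from this much alone? The forecaster judged N4 a good nucleophile. It reasoned that the second ring nitrogen would stabilise the positive charge developing on N4. The double bond beside C3 should ease the attack on that carbon. The forecaster judged chloride an adequate leaving group and no better. The cost of bringing two separate molecules into one encounter should also count toward the barrier. From these points the forecaster inferred a figure for that barrier.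

For the saddle point, the forecaster expected C3-Cl6 to be stretched beyond its normal length and N4-C3 to be still long. It reasoned that charge separation would have to develop on the way up. It expected bond breaking somewhat past the midpoint and bond formation not very advanced. On balance the forecaster concluded that the transition state would be central.

Three questions stay open at this point: the height of the barrier, the lengths of the two bonds at the saddle point, and the position of that saddle point along the path. A sceptic also wants to know which orbitals face each other, since the drawing alone leaves that unproved. Which pair of frontier orbitals stands nearest? The gap from the HOMO of partner B to the LUMO of partner A at B3LYP-D3(BJ)/ma-def2-SVP (with p functions on hydrogen), 7.2 eV, is larger than the gap from the HOMO of partner A to the LUMO of partner B at B3LYP-D3(BJ)/ma-def2-SVP (with p functions on hydrogen), 5.7 eV.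

Now the height. What follows is free energy (harmonic, 1 M) at ωB97M-V/def2-TZVP on geometries from B3LYP-D3(BJ)/ma-def2-SVP (with p functions on hydrogen) in a conductor-like polarizable continuum model of acetonitrile, with each barrier counted from the separated molecules, wherever nothing else is named; the geometries were optimised in that medium too. The calculation arrives at a barrier that comes to 24.6 kcal/mol in free energy (harmonic, 1 M) above the separated molecules at ωB97M-V/def2-TZVP//B3LYP-D3(BJ)/ma-def2-SVP (with p functions on hydrogen) in a conductor-like polarizable continuum model of acetonitrile. The blind forecast of 22.0 kcal/mol for the barrier in free energy (harmonic, 1 M) above the separated molecules at ωB97M-V/def2-TZVP//B3LYP-D3(BJ)/ma-def2-SVP (with p functions on hydrogen) in a conductor-like polarizable continuum model of acetonitrile came out 2.6 kcal/mol too low. What separates the two ends of the step? The step as a whole carries a reaction energy that comes to -9.7 kcal/mol in free energy (harmonic, 1 M) between the separate, relaxed molecules of the two sides at ωB97M-V/def2-TZVP//B3LYP-D3(BJ)/ma-def2-SVP (with p functions on hydrogen) in a conductor-like polarizable continuum model of acetonitrile.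

Next come the lengths, one bond at a time. Partner B begins with C3-Cl6 measuring 1.86 Å at the reactant end of the path, and the path then reaches C3-Cl6 measuring 2.42 Å at the transition state. The forecast of 2.35 Å for C3-Cl6 came out 0.07 Å too short, which counts as a hit. The forming bond has its target in N4-C3 measuring 1.48 Å at the product end of the path, and the path passes through N4-C3 measuring 2.37 Å at the transition state. The forecast of 2.10 Å for N4-C3 came out 0.27 Å too short.

A length is one measure of a bond, and the sceptic asks for a second one, along with an account of the charges. The charges are IAO charges and the bond orders are of Wiberg's kind, in the IAO basis, at B3LYP-D3(BJ)/ma-def2-SVP (with p functions on hydrogen). What happens on the chlorine? The calculation assigns a charge of -0.20 e on Cl6 at the reactant end of the path, and then a charge of -0.68 e on Cl6 at the transition state. How much charge has crossed between the two partners? Partner A has given up 0.17 e of charge at the transition state, and partner B has taken up 0.17 e of charge at the transition state.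

That leaves the position of the saddle point. The optimised structure has an N4-C3 bond order of 0.20 at the transition state and a C3-Cl6 bond order of 0.39. N4-C3 has made 21% of its change in bond order, and C3-Cl6 has made 57% of its change in bond order. At the transition state, C3-Cl6 is further along than N4-C3. On average the two forming and breaking bonds stand at 39% of their change in bond order at the transition state. The blind forecast that the transition state would be central does not hold: the saddle point is early.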